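`C[SiH:5](C)[C@H:1]1[CH:3]=[CH:9][CH:6]=[C:4]1C1CCC1`

Si5-C3 has to be made and Si5-C1 has to be broken in `C[SiH:5](C)[C@H:1]1[CH:3]=[CH:9][CH:6]=[C:4]1C1CCC1>>C[SiH:5](C)[C@@H:3]1[CH:1]=[C:4](C2CCC2)[CH:6]=[CH:9]1`. As drawn, from left to right, this step is a [1,5]-sigmatropic shift of a silyl group around a cyclopentadiene ring.

What is the reactant? It is a five-membered carbon ring, running C1, C3, C9, C6, C4 and closed by the bond from C4 back to C1. C1 is the one saturated ring carbon, and it bears four different groups: one hydrogen, the dimethylsilyl group, and the ring neighbours C3 and C4. The silicon of that group, Si5, carries two methyl groups and one hydrogen of its own. The two double bonds of the ring lie between C3 and C9 and between C6 and C4. C3, C9 and C6 each bear one hydrogen. C4 bears no hydrogen and carries a cyclobutyl group, a four-membered carbon ring attached through one of its carbons.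

Where does the silyl group end up? Si5-C1 breaks and Si5-C3 forms, and C1 and C3 are joined by a single bond as drawn. Si5 therefore ends on a direct neighbour of C1, on the ring neighbour that carries a hydrogen, and C4 with its cyclobutyl group stays out of this exchange.

What becomes of the double bonds? C3-C9 drops to a single bond, and so does C6-C4. C1-C4 rises to a double bond, and so does C9-C6.

What is new in the product? C3 is now the saturated ring carbon, bearing its hydrogen and the dimethylsilyl group, while C1 keeps one hydrogen and C4, still with its cyclobutyl group, is one end of a new double bond.

Both barriers are electronic energies in the gas phase, counted from the reactant at its lowest located minimum, on geometries from B3LYP-D3(BJ)/def2-SVP. Between B3LYP-D3(BJ)/def2-SVP and B3LYP-D3(BJ)/def2-TZVP this step's barrier moves by +0.2 kcal/mol: from 15.0 kcal/mol to 15.2 kcal/mol. Eight of ten of the 212 steps of its class computed alike show a move between -0.5 kcal/mol and +0.3 kcal/mol, with a median of -0.1 kcal/mol: this step lies inside that span. The class's median move, -0.1 kcal/mol, is small: what counts on a next step of this class computed alike is the allowance: the barrier at B3LYP-D3(BJ)/def2-SVP with the median added came within 0.4 kcal/mol of the barrier at B3LYP-D3(BJ)/def2-TZVP in eight of ten or more of these steps. On this step itself 15.0 kcal/mol with the median added gives 14.9 kcal/mol, 0.3 kcal/mol from the 15.2 kcal/mol at B3LYP-D3(BJ)/def2-TZVP: within that allowance.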